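`C[Se@@:8]([CH2:6][C:1](c1ccc(F)cc1)=[CH2:7])=[O:5]`

The bonds to be made and broken, C7-O5 and C6-Se8, are read off the labels of `C[Se@@:8]([CH2:6][C:1](c1ccc(F)cc1)=[CH2:7])=[O:5]>>C[Se:8][O:5][CH2:7][C:1](c1ccc(F)cc1)=[CH2:6]`. The step drawn here, read from left to right, is a [2,3]-sigmatropic rearrangement of an allylic sulfoxide or selenoxide (the Mislow-Evans type). On the left stands an allylic selenoxide: Se8 carries a methyl group, a double bond to O5 and the methylene carbon C6. C6 is joined to C1, which bears a para-fluorophenyl group and a double bond to the methylene end C7. The molecule on the right is an open chain in which Se8 carries the methyl group and a single bond to O5, and O5 is joined to C7. C7, a methylene carbon, is linked to C1, which bears the para-fluorophenyl group and a double bond to the methylene end C6. The new bond is C7-O5, between an alkene end of the reactant and the oxygen of the selenoxide. C6-Se8 breaks, and selenium is left with two neighbours, the methyl carbon and O5. C1-C6 rises to a double bond, while C7-C1 and Se8-O5 each drop to a single bond. The reacting atoms O5, Se8, C6, C1 and C7 form a ring of five atoms at the transition state. Se8 is drawn with a defined configuration in the reactant, and the product as drawn has no stereocentre. By reaction energy is meant the difference between the reactant and the product, each at its lowest located minimum; the energies are electronic, in the gas phase; only the level of the energy changes: the geometries are those of B3LYP-D3(BJ)/def2-SVP. At B3LYP-D3(BJ)/def2-SVP this step's reaction energy is -18.9 kcal/mol; at ωB97M-V/def2-TZVP it is -14.8 kcal/mol: the reaction energy shifts by +4.1 kcal/mol. Within the class, over 139 counted steps, shifts run from +2.1 kcal/mol to +10.7 kcal/mol in eight cases of ten, with a median of +8.8 kcal/mol; this step, one of those counted, lies inside that span. For a further step of this class, add 8.8 kcal/mol to its reaction energy at B3LYP-D3(BJ)/def2-SVP to estimate the one at ωB97M-V/def2-TZVP, usually to within 6.7 kcal/mol (how far the span above reaches from its median); such a margin covers the move from one level to the other and says nothing of the error left at the second. For this step the rule yields -18.9 kcal/mol plus 8.8 kcal/mol, that is -10.1 kcal/mol; the value computed at ωB97M-V/def2-TZVP is -14.8 kcal/mol; 4.7 kcal/mol apart, inside the margin.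

How often such an estimate holds was counted on some computed cases of the class; for further cases it may hold less often.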